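`CO/[CH:6]=[CH:2]\[CH:7]=[CH2:4].O=C[CH:3]=[CH2:5]>>CO[C@@H:6]1[CH:2]=[CH:7][CH2:4][CH2:5][C@H:3]1C=O`

`Cl/[CH:6]=[CH:2]\[CH:7]=[CH2:4].O=C[CH:3]=[CH2:5]>>O=C[C@H:3]1[C@H:6](Cl)[CH:2]=[CH:7][CH2:4][CH2:5]1`

The two reactions drawn here belong to one class: read from left to right, each is a Diels-Alder reaction.

One thing differs between the two drawings: the methoxy member has a methoxy group on C6, and the chloro member has a chlorine atom on that same carbon. Everything else is common to both. Each starts from an open-chain diene of four carbons, the chain C6, C2, C7, C4, with double bonds C2-C6 and C4-C7 and a methylene end at C4. The partner in each is acrolein, a small aldehyde whose double bond runs from C3 to the methylene end C5, with the formyl group on C3. Two new bonds form: C4-C5 forms between the two methylene ends, and C6-C3 forms between the substituted end of the diene and the carbon bearing the formyl group. No bond breaks. C2-C6 drops to a single bond, C4-C7 drops to a single bond, and C5-C3 drops to a single bond, while C7-C2 rises to a double bond. The changed group sits directly on C6, an atom that gains a bond. The products are cyclohexenes: a ring of six carbons with its one double bond at C7-C2. The formyl group on C3 and the methoxy group or chlorine atom on C6 stand on neighbouring ring carbons.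

The numbers compared are electronic energies in the gas phase; the geometries come from B3LYP-D3(BJ)/def2-SVP for both levels; the zero of both barriers is the separated molecules; gaps of 1.0 kcal/mol or less are left uncalled. The methoxy member comes to a barrier of 16.9 kcal/mol at M06-2X/def2-TZVP, the chloro member to one of 21.0 kcal/mol; between the two lies a gap of 4.1 kcal/mol, the methoxy member being the lower. The barriers at ωB97M-V/def2-TZVP are 18.2 kcal/mol for the methoxy member and 22.3 kcal/mol for the chloro member; between the two lies a gap of 4.1 kcal/mol, the methoxy member being the lower. With the change of level the methoxy member's barrier moves by +1.3 kcal/mol and the chloro member's by +1.3 kcal/mol; the gap, the chloro member's barrier less the methoxy member's, stays at +4.1 kcal/mol: unchanged to the tenth. For the 3,577 pairs counted in this class, which 3,821 reactions make up, the same change of level moves a barrier by 0.8 kcal/mol in the median and a pair's gap by 0.2 kcal/mol, sizes without sign; eight of ten gaps move by 0.3 kcal/mol or less; where the gap is called at M06-2X/def2-TZVP, in 1,957 pairs, the order holds at ωB97M-V/def2-TZVP in 1,832, turns in none and is too close to call in 125; this pair is one of those counted. If a further pair of this class is in question, carry the gap over from M06-2X/def2-TZVP to ωB97M-V/def2-TZVP unchanged and allow 0.3 kcal/mol, which covers eight cases of ten; a single barrier is another matter: its median move, 0.8 kcal/mol, is at least twice the gap's, 0.2 kcal/mol; none of these numbers says how accurate either level is. This pair's gap moves by 0.0 kcal/mol, within the allowance of 0.3 kcal/mol; the methoxy member has the lower barrier at M06-2X/def2-TZVP and at ωB97M-V/def2-TZVP alike: the order holds.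

How often such an estimate holds was counted on some computed cases of the class; for further cases it may hold less often.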